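`C[C:9]#[N+:2][N-:3]/[C:6](C)=[N:7]/c1ccccn1`

Two methyl groups sit on the open chain: one on C9, which is triple-bonded to N2, and one on C6, which is double-bonded to N7. N2 carries a formal positive charge. N3, bonded to N2 and to C6, carries a formal negative charge. N7 bears a pyridyl group, attached through the ring carbon next to the pyridine nitrogen. The step as drawn is `C[C:9]#[N+:2][N-:3]/[C:6](C)=[N:7]/c1ccccn1>>C[c:9]1[n:2][n:3][c:6](C)[n:7]1-c1ccccn1`. C9 and N7 are the two ends of the chain C9, N2, N3, C6, N7, so the new bond C9-N7 closes a five-membered ring. The methyl groups stay on C9 and C6, and the pyridyl group stays on N7. In a drawing of the ring with localised bonds, C9-N2 drops from a triple to a double bond, N3-C6 rises to a double bond and C6-N7 drops to a single bond. The product carries no formal charges. The step drawn here, read from left to right, is a ring closure of an N-imidoyl nitrile imine to a 4H-1,2,4-triazole.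

The saddle point and the minima on both sides were optimised at B3LYP-D3(BJ)/def2-SVP in the gas phase, and every other level here is a single point on those structures. How high is the barrier to this ring closure at each level? How far does the number differ from one level to the next? The setting, unless another is named: electronic energy, B3LYP-D3(BJ)/def2-SVP, the gas phase; a barrier is measured from the minimum at the reactant end of the path.

The first level to visit is B3LYP/6-31G(d). In electronic energy in the gas phase, the change from B3LYP-D3(BJ)/def2-SVP to B3LYP/6-31G(d)//B3LYP-D3(BJ)/def2-SVP moves the barrier, counted from the minimum at the reactant end of the path, by 0.5 kcal/mol, which counts as about the same. The second level is B3LYP-D3(BJ)/6-31G(d). In electronic energy in the gas phase, the change from B3LYP-D3(BJ)/def2-SVP to B3LYP-D3(BJ)/6-31G(d)//B3LYP-D3(BJ)/def2-SVP moves the barrier, counted from the minimum at the reactant end of the path, by 0.9 kcal/mol, which counts as about the same. The third level changes functional and basis set alike: M06-2X/6-311+G(d,p). In electronic energy in the gas phase, the change from B3LYP-D3(BJ)/def2-SVP to M06-2X/6-311+G(d,p)//B3LYP-D3(BJ)/def2-SVP moves the barrier, counted from the minimum at the reactant end of the path, by 0.6 kcal/mol, which counts as about the same.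

With the shifts stated, the barriers themselves come next. Level after level on the same structures (the saddle point and the minima on both sides, from B3LYP-D3(BJ)/def2-SVP), the barrier in electronic energy above the minimum at the reactant end of the path in the gas phase reads 5.2 kcal/mol at B3LYP-D3(BJ)/def2-SVP, 5.7 kcal/mol at B3LYP/6-31G(d), 4.3 kcal/mol at B3LYP-D3(BJ)/6-31G(d) and 5.8 kcal/mol at M06-2X/6-311+G(d,p).

What energy does the whole step have, from the open chain to the triazole ring? For the level of the geometry, the calculation gives a reaction energy of -49.3 kcal/mol at B3LYP-D3(BJ)/def2-SVP in the gas phase, in electronic energy, between the minima at the two ends of the path. The first single point brings a reaction energy of -49.0 kcal/mol at B3LYP/6-31G(d)//B3LYP-D3(BJ)/def2-SVP in the gas phase, in electronic energy, between the minima at the two ends of the path. The second yields a reaction energy of -52.0 kcal/mol at B3LYP-D3(BJ)/6-31G(d)//B3LYP-D3(BJ)/def2-SVP in the gas phase, in electronic energy, between the minima at the two ends of the path. The third comes out with a reaction energy of -53.8 kcal/mol at M06-2X/6-311+G(d,p)//B3LYP-D3(BJ)/def2-SVP in the gas phase, in electronic energy, between the minima at the two ends of the path.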